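Question: for the rearrangement `C=[C:7](N)[O:9][C:4](ON)=[CH2:3]>>C=[C:7](N)[CH2:3][C:4](ON)=[O:9]`, how high is the barrier, and what does the saddle point look like?

The forecaster thought at once of a shift of C7 from oxygen to carbon within a ring of four reacting atoms. The drawn structures show what has to change. In the reactant `C=[C:7](N)[O:9][C:4](=[CH2:3])ON` the atom C7 is bonded to O9, and O9 is bonded to C4, which holds a double bond to the methylene carbon C3. In the product `C=[C:7](N)[CH2:3][C:4](=[O:9])ON` the atom C7 is bonded to C3. Between the two pictures C7-C3 forms and C7-O9 breaks. C4-O9 rises to a double bond, and C4-C3 drops to a single bond.

The forecaster reasoned that the amino group on C7 could steady positive character there as the oxygen departs. It reasoned that C3 should be nucleophilic, since two oxygen substituents were thought to feed the double bond from C4. The forecaster argued that this polar character would bring the barrier down, but it held that the four-membered arrangement would remain geometrically awkward and unfavourable in its orbitals. On the position of the saddle point, the forecaster expected an energy release that should push it toward the reactant side. It reasoned that the polar character would oblige C3 to come close to C7 while O9 still held on, so the forecaster pictured a forming bond already developed and a breaking bond stretched. The forecaster concluded that bond making and bond breaking would be roughly balanced.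

Now the calculation, geometry to begin with. The saddle point shows 2.30 Å for C7-C3 and 2.07 Å for C7-O9 at the transition state. For what comes next, by bond order is meant the Wiberg bond order in the IAO basis, by charge the IAO charge, at B3LYP-D3(BJ)/def2-SVP on the data set's geometries. The two bonds to C7 are described by a C7-C3 bond order of 0.31 at the transition state and a C7-O9 bond order of 0.27. On how far each has come: C7-C3 stands at 31% of its change in bond order, and C7-O9 stands at 73% of its change in bond order. Side by side, at the transition state, C7-C3 is less advanced than C7-O9. Bond breaking thus runs further ahead of bond making than the forecaster's guess of a rough balance suggested. The calculation also gives the mean: on average the two forming and breaking bonds stand at 52% of their change in bond order at the transition state. The other two bonds of the ring are described by a C4-O9 bond order of 1.45 and a C4-C3 bond order of 1.29. The charges the calculation gives are 0.27 e on C7, -0.48 e on O9 and -0.54 e on C3.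

The question of height needs a convention: barriers are counted from the reactant as the data set optimised it on its own; unless something else is named they are given in electronic energy, in the gas phase, at B3LYP-D3/TZVP. The energies are the RGD1 data set's own, at B3LYP-D3/TZVP; the set assigned the saddle point to this reaction with a trained classifier and reports no path followed from it at a DFT level; bond orders and charges are ours, at B3LYP-D3(BJ)/def2-SVP on the data set's geometries. The calculation gives a barrier of 50.9 kcal/mol in electronic energy at B3LYP-D3/TZVP in the gas phase (above the reactant as the data set optimised it on its own). For the balance between the two sides it gives a reaction energy of -37.3 kcal/mol in electronic energy at B3LYP-D3/TZVP in the gas phase (between the molecules of the two sides, each as the data set optimised it on its own). For the back reaction it gives an 88.2 kcal/mol reverse barrier in electronic energy at B3LYP-D3/TZVP in the gas phase (above the product as the data set optimised it on its own).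

The verdicts, item by item. On the forming bond: the blind forecast of 2.15 Å for C7-C3 at the transition state came out 0.15 Å too short, which counts as a hit. On the breaking bond: the forecast of 1.95 Å for C7-O9 came out 0.12 Å too short, which counts as a hit. On the position of the saddle point: the blind forecast that the transition state would be central holds: the saddle point is central. On the height: the blind forecast of 36.0 kcal/mol for the barrier in electronic energy at B3LYP-D3/TZVP in the gas phase (above the reactant as the data set optimised it on its own) came out 14.9 kcal/mol too low.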